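Let us put the step on the board: `C[C:2]#[N+:10][CH-:5]/[C:3](C)=[C:9](/c1ccc(Cl)cc1)[CH3:7]>>C/[CH:2]=[N:10]/[CH:5]=[C:3](/C)[C:9](c1ccc(Cl)cc1)=[CH2:7]`. We begin with the bonds that have to be made and broken: H7-C7 breaks and H7-C2 forms.

The step drawn here, read from left to right, is a [1,6] shift of hydrogen from a methyl group, cis to the dipole on the far carbon of the vinyl group, to the nitrile carbon of a C-vinyl nitrile ylide, giving a 2-azatriene.

Now we look at what sits on and next to those atoms. C7 is a methyl carbon on C9, and C9 also carries the para-chlorophenyl ring. C9 is double-bonded to C3, which holds another methyl group and is joined to C5. C5 carries the formal negative charge and is bonded to N10, which carries the formal positive charge. N10 is triply bonded to C2, and C2 bears a methyl group of its own. Comparing the two drawings along this chain, C7-C9 rises to a double bond, C9-C3 drops to a single bond, C3-C5 rises to a double bond, and N10-C2 drops from a triple to a double bond.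

That leaves us with several open questions. How long are the two bonds to H7 at the transition state? Which of them has come further? Where does that structure lie between reactant and product? What is happening in the chain meanwhile? Does H7 change its charge on the way across? Charges are IAO charges and bond orders are Wiberg bond orders in the IAO basis, at B3LYP-D3(BJ)/def2-SVP.

The optimised saddle point has lengths of 1.45 Å for H7-C2 and 1.29 Å for H7-C7 at the transition state. We start the move with H7-C7 at 1.11 Å at the reactant end of the path and finish it with H7-C2 at 1.11 Å at the product end of the path.

Now we turn to bond orders, where the saddle point shows an H7-C7 bond order of 0.56 at the transition state and an H7-C2 bond order of 0.37. We can place these on the road between the two ends: H7-C7 has covered 41% of the way to its product bond order, and H7-C2 has covered 40% of the way to its product bond order. Comparing the pair, at the transition state, H7-C7 and H7-C2 are about equally far along, and the structure has a synchronicity of 0.98 at the transition state. As for its place between reactant and product, this is a central transition state, and the two forming and breaking bonds have made 40% of their change in bond order on average at the transition state. Looking at the whole route, the path runs in one stage.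

Along the chain, this structure has a C7-C9 bond order of 1.23 at the transition state and a C9-C3 bond order of 1.44. At C5 we find a C3-C5 bond order of 1.32 and an N10-C5 bond order of 1.38.

For the charge on the travelling atom, we set H7 with a charge of 0.13 e at the reactant end of the path beside H7 with a charge of 0.12 e at the transition state.

That brings us to the energies: how high is the climb, and where does the step end? For these, here the level is ωB97M-V/def2-TZVP//B3LYP-D3(BJ)/def2-SVP in the gas phase, energies are told in electronic energy with zero-point energy and a barrier is measured from the minimum at the reactant end of the path, save where something else is named. The calculation gives a barrier that comes to 10.5 kcal/mol above the minimum at the reactant end of the path, in electronic energy with zero-point energy at ωB97M-V/def2-TZVP//B3LYP-D3(BJ)/def2-SVP in the gas phase. At the far end of the step we arrive at a reaction energy that comes to -25.9 kcal/mol between the minima at the two ends of the path, in electronic energy with zero-point energy at ωB97M-V/def2-TZVP//B3LYP-D3(BJ)/def2-SVP in the gas phase.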